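Notes to self on the fluorophenyl triene, starting with what sits where in `Fc1ccc(/[C:9]([CH:6]=[CH2:3])=[CH:7]/[CH:1]=[CH:11]\[CH3:2])cc1`. C9 is the busy carbon: it carries the para-fluorophenyl ring and a vinyl group made of C6 and C3, and it is double-bonded to C7. From C7 the chain runs through C1 to C11, with a double bond between C1 and C11. C11 carries the methyl carbon C2, and C2 holds the migrating hydrogen H2. Three carbon-carbon double bonds alternate with single bonds from C3 out to C11, and the aryl ring hangs on C9, inside that run. Count along the chain from C2: C11, C1, C7 and C9 put C9 at position five, and going on through C6 puts C3 at position seven. That count gives the two names.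

The fork: H2-C2 breaks on both paths, and the paths part over where H2 lands.

On the one-five path H2 goes to C9: `C=C/[C:9](c1ccc(F)cc1)=[CH:7]\[CH:1]=[CH:11]/[CH3:2]>>C=C[C@@H:9](c1ccc(F)cc1)/[CH:7]=[CH:1]\[CH:11]=[CH2:2]`. H2-C9 forms, C2-C11 and C1-C7 each rise to a double bond, and C11-C1 and C7-C9 each drop to a single bond. C9 ends up saturated, holding the former H2, the aryl ring and the untouched vinyl group.

On the one-seven path H2 goes to C3, the end of the vinyl group: `Fc1ccc(/[C:9]([CH:6]=[CH2:3])=[CH:7]/[CH:1]=[CH:11]\[CH3:2])cc1>>Fc1ccc([C:9](=[CH:6]/[CH3:3])/[CH:7]=[CH:1]\[CH:11]=[CH2:2])cc1`. H2-C3 forms, and the shift of double bonds runs on through the vinyl group: C9-C6 rises to a double bond and C6-C3 drops to a single bond. In that product C9 still has a double bond, now to C6, and the aryl ring stays on it.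

The forecaster reasoned that the one-five shift would suffer from turning C9 into a saturated carbon. It reasoned that the aryl ring, the vinyl group and the remaining diene would lose their conjugation with one another, and that this loss would already be felt at the transition state. The forecaster thought that the one-seven shift would keep the whole chain, C9 included, in one continuous delocalized array. The forecaster expected that the one-seven shift would have the lower barrier, by a clear gap.

The level is ωB97M-V/def2-TZVP//B3LYP-D3(BJ)/def2-SVP in the gas phase and the energies are given in electronic energy, unless something else is named; a barrier is counted from the reactant at its lowest located minimum. The blind forecast that the one-seven hydrogen shift to EZ-alkenes path would have the lower barrier holds: the barrier in electronic energy above the reactant at its lowest located minimum at ωB97M-V/def2-TZVP//B3LYP-D3(BJ)/def2-SVP in the gas phase on the one-seven hydrogen shift to EZ-alkenes path, 27.8 kcal/mol, is lower than that on the one-five hydrogen shift to Z-alkene path, 42.4 kcal/mol. Now the size of the separation. The blind forecast of 7.0 kcal/mol for the gap by which the one-seven hydrogen shift to EZ-alkenes path would lie below the other, both barriers taken in electronic energy above the reactant at its lowest located minimum at ωB97M-V/def2-TZVP//B3LYP-D3(BJ)/def2-SVP in the gas phase, came out 7.6 kcal/mol too small.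

As one figure, the barrier in electronic energy above the reactant at its lowest located minimum at ωB97M-V/def2-TZVP//B3LYP-D3(BJ)/def2-SVP in the gas phase of the one-five hydrogen shift to Z-alkene path lies 14.6 kcal/mol above that of the one-seven hydrogen shift to EZ-alkenes path. The one-seven hydrogen shift to EZ-alkenes path is favoured over the one-five hydrogen shift to Z-alkene path, of the paths computed. For the level that supplied the geometries, the barrier in electronic energy above the reactant at its lowest located minimum at B3LYP-D3(BJ)/def2-SVP in the gas phase on the one-seven hydrogen shift to EZ-alkenes path, 21.8 kcal/mol, is lower than that on the one-five hydrogen shift to Z-alkene path, 40.8 kcal/mol. On the product side, the reaction energy in electronic energy between the separate, relaxed molecules of the two sides at ωB97M-V/def2-TZVP//B3LYP-D3(BJ)/def2-SVP in the gas phase on the one-seven hydrogen shift to EZ-alkenes path, 1.0 kcal/mol, is lower than that on the one-five hydrogen shift to Z-alkene path, 7.2 kcal/mol.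

Next, the saddle points themselves. Bond orders are Wiberg bond orders in the IAO basis and charges are IAO charges, at B3LYP-D3(BJ)/def2-SVP. The transition state is central in both paths. Take the hydrogen in flight between C2 and C9: H2-C9 at the transition state of the one-five hydrogen shift to Z-alkene path, 1.45 Å, and H2-C2, 1.45 Å, are about the same. Now the hydrogen in flight between C2 and C3: H2-C3 at the transition state of the one-seven hydrogen shift to EZ-alkenes path, 1.37 Å, and H2-C2, 1.37 Å, are about the same, and H2-C2 and H2-C3 are about equally far along at the transition state of the one-seven hydrogen shift to EZ-alkenes path.

Turning to charges, the two paths are about the same in the charge on H2 and the charge on C2, all at the transition state. The two carbons taking up H2 carry -0.33 e on C3 at the transition state of the one-seven hydrogen shift to EZ-alkenes path and -0.07 e on C9 at the transition state of the one-five hydrogen shift to Z-alkene path.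

One changing bond is shared by both paths, and that is H2-C2. H2-C2 at the transition state of the one-five hydrogen shift to Z-alkene path, 1.45 Å, is longer than that bond at the transition state of the one-seven hydrogen shift to EZ-alkenes path, 1.37 Å. Does the H2-C2 distance at the transition state go along with the barrier here? In this pair the lower barrier in electronic energy above the reactant at its lowest located minimum at ωB97M-V/def2-TZVP//B3LYP-D3(BJ)/def2-SVP in the gas phase goes with the shorter H2-C2 distance at the transition state.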